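Look at the reaction as drawn: `c1c(ccc(S(=O)(=O)C2(CCOCC2)C(NO)=O)c1)N1CCC(CC1)C(N(C)C[CH:7]=[CH2:2])=O.c1c(ccc([C:4]#[N+:3][O-:6])c1)F>>O1CCC(S(=O)(c2ccc(N3CCC(CC3)C(=O)N(C)C[C@H:7]3[CH2:2][C:4](=[N:3][O:6]3)c3ccc(cc3)F)cc2)=O)(C(=O)NO)CC1`. What sits on the reacting atoms? In the substrate, C2 is a terminal methylene carbon joined by a double bond to C7. C7 carries one hydrogen and a methylene group, and that group is bonded to an amide nitrogen that also bears a methyl group. What about the rest of the substrate? It holds a sulfonyl group and a hydroxamic acid, and no atom there carries a label in the reaction. In the fluorophenyl nitrile oxide, C4 bears the aromatic ring, with fluorine para to C4, and a triple bond joins C4 to N3. N3 carries the positive formal charge and O6 the negative one.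

Read left to right, the step is a cycloaddition of a nitrile oxide to a terminal alkene. Which end meets which? You can read that off the product: C2-C4 forms and C7-O6 forms. The product holds a new five-membered ring, and C7 is drawn there as a stereocentre. You will also see C2-C7 drawn as a single bond and C4-N3 as a double bond. So here are your questions. How far has each new bond come at the saddle point? What has happened to the bonds inside the partners? Which partner gives up charge?

How high is the climb?

Behind both geometries and energies stands a neural network potential named OrbMol v2. The potential imitates ωB97M-V with def2-TZVPD. Energies and geometries both include a correction from a small network trained on like steps at the potential's target DFT level.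

Take the geometry to begin with. The calculation has 2.18 Å for C2-C4 and 2.22 Å for C7-O6 at the saddle point. For comparison, the optimised ring shows a C2-C4 separation of 1.51 Å at the end of the path and C7-O6 at 1.44 Å at the path's product end.

Now the bond orders, and a word on them: GFN2-xTB gave the Wiberg bond orders and the charges. The new bonds stand at a bond order of 0.27 for C2-C4 at the transition state and a bond order of 0.21 for C7-O6. And inside the partners? There you find a bond order of 1.68 for C2-C7, a bond order of 2.06 for C4-N3 and a bond order of 1.38 for N3-O6.

Who gives up charge, then? The substrate has given up electron density at the transition state, and the fluorophenyl nitrile oxide has taken up electron density at the transition state.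

Now to the energies: values are gas-phase electronic energy, counted from the two partners' complex. The calculation finds an activation barrier of 17.5 kcal/mol. And where does the step finish? The calculation puts it at a -43.6 kcal/mol reaction energy, from one end of the path to the other. A single conformer and arrangement of the partners was followed, and a lower one is not ruled out.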